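Seeing `C1CC[S:9]C1.CC[S@@+:8](C)[CH3:6]>>C1CC[S+:9]([CH3:6])C1.CC[S:8]C`, the forecaster thought of a methyl group passing from one sulfur atom to another. As drawn, from left to right, this step is a bimolecular transfer of an alkyl group from an onium salt to a sulfide. Partner A is `C1CC[S:9]C1`, which bears S9, and partner B is `CC[S+:8](C)[CH3:6]`, which bears C6 and S8. What can you read straight off the drawing? Partner A is a ring of five atoms with one neutral sulfur in it. Partner B has a positively charged sulfur carrying an ethyl group and two methyl groups. One of those methyl groups is C6. S9-C6 forms and C6-S8 breaks. The ethyl group and the other methyl group stay on S8, and the ring stays intact. On the product side you see the ring sulfur with a methyl group on it, next to a neutral open-chain sulfide.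

So what would somebody with only these structures expect? The forecaster reasoned that S9 would attack C6 while S8 would leave as a neutral sulfide. The forecaster assumed that large soft sulfur atoms would leave both carbon-sulfur bonds stretched beyond a normal single bond. Which of the two should be the longer? The forecaster reasoned that the incoming sulfur would not yet have committed its lone pair, so the bond to S9 should be marginally longer than the bond to S8. The forecaster inferred a central transition state because the entering and the leaving sulfur were so alike. And the barrier? The forecaster reasoned that a polar medium would favour the localised charge of the reactant over the spread charge of the transition state, and that this would push the barrier up. It judged the height from methyl exchanges between neutral sulfur atoms in a polar medium.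

Now to the calculation. Which pair of orbitals sits closest? The gap from the HOMO of partner B to the LUMO of partner A at B3LYP-D3(BJ)/ma-def2-SVP (with p functions on hydrogen), 9.5 eV, is larger than the gap from the HOMO of partner A to the LUMO of partner B at B3LYP-D3(BJ)/ma-def2-SVP (with p functions on hydrogen), 5.9 eV.

Take the bond that breaks. How far does C6-S8 open? Partner B has a C6-S8 distance of 1.81 Å at the reactant end of the path. Next comes a C6-S8 distance of 2.38 Å at the transition state. The forecast of 2.32 Å for C6-S8 came out 0.06 Å too short, which counts as a hit.

Now take the bond that forms. In `[CH3:6][S+:9]1CCCC1` the calculation has an S9-C6 distance of 1.81 Å at the product end of the path. Step back along the path and you meet an S9-C6 distance of 2.38 Å at the transition state. The forecast of 2.36 Å for S9-C6 came out 0.02 Å too short, which counts as a hit.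

How far have the two bonds come at that saddle point, then? You need a yardstick for this: by bond order is meant the Wiberg bond order in the IAO basis, by charge the IAO charge, at B3LYP-D3(BJ)/ma-def2-SVP (with p functions on hydrogen). The optimised structure has S9-C6 with a bond order of 0.46 at the transition state and C6-S8 with a bond order of 0.46. S9-C6 has made 46% of its change in bond order, and C6-S8 has made 55% of its change in bond order. The two forming and breaking bonds have made 50% of their change in bond order on average. The blind forecast that the transition state would be central holds: the transition state is central. Along the path the bonds change in one stage.

Now the three reacting atoms, one at a time. For the departing sulfur you have S8 with a charge of 0.73 e at the reactant end of the path and S8 with a charge of 0.31 e at the transition state. The entering sulfur shows S9 with a charge of -0.02 e at the reactant end of the path and S9 with a charge of 0.26 e at the transition state. The methyl carbon shows C6 with a charge of -0.49 e at the reactant end of the path and C6 with a charge of -0.34 e at the transition state.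

How high is the climb, then? One convention first: unless something else is named, an energy here is an enthalpy at ωB97M-V/def2-TZVP on geometries from B3LYP-D3(BJ)/ma-def2-SVP (with p functions on hydrogen) in a conductor-like polarizable continuum model of acetonitrile, and a barrier is counted from the separated molecules; the geometries were optimised in that medium too. For the overall balance of the step you get a 0.5 kcal/mol reaction energy in enthalpy between the separate, relaxed molecules of the two sides at ωB97M-V/def2-TZVP//B3LYP-D3(BJ)/ma-def2-SVP (with p functions on hydrogen) in a conductor-like polarizable continuum model of acetonitrile. And the saddle point? With the saddle point and the minima on both sides kept as optimised at B3LYP-D3(BJ)/ma-def2-SVP (with p functions on hydrogen), the barrier in enthalpy above the separated molecules in a conductor-like polarizable continuum model of acetonitrile comes to 18.1 kcal/mol at B3LYP-D3(BJ)/ma-def2-SVP (with p functions on hydrogen), 19.5 kcal/mol at B3LYP-D3(BJ)/def2-TZVP, 22.2 kcal/mol at PBE0-D3(BJ)/def2-TZVP, 26.0 kcal/mol at ωB97X-D/def2-TZVP and 26.0 kcal/mol at ωB97M-V/def2-TZVP. The blind forecast of 23.0 kcal/mol for the barrier in enthalpy above the separated molecules at ωB97M-V/def2-TZVP//B3LYP-D3(BJ)/ma-def2-SVP (with p functions on hydrogen) in a conductor-like polarizable continuum model of acetonitrile came out 3.0 kcal/mol too low.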